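Let us put the step on the board: `C([C:2](S(=O)(C)=O)=[CH2:9])N1[C@@H]2[C@H](OC1=O)CC[C@@H](C2)C(C)(C)C.C[C:7](C)C>>[C@@H]12CC[C@H](C(C)(C)C)C[C@@H]1N(C(=O)O2)C[C:2]([CH2:9][C:7](C)(C)C)S(=O)(=O)C`. On the left, C2 carries a sulfonyl group with a methyl on it, and also a methylene link to the ring nitrogen of the bicyclic carbamate. C9 is the other alkene carbon and bears two hydrogens and no other group. C7, in the tert-butyl radical, bears three methyl groups. The drawing shows an addition of a carbon radical to the methylene carbon of an alkene that bears a sulfonyl group.

Reading the two sides, we find one new bond, C9-C7, and nothing breaks as drawn. C9-C2 falls to a single bond. On the right, C2 is the radical carbon, with the sulfonyl group on it, and C9 is joined to C7.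

So we have open questions for the calculation. How long is the forming bond at the transition state? How much has the alkene bond stretched there? For the alkene, the optimised structure of the substrate has C9-C2 at 1.32 Å at the start of the path. Our two bonds of interest then appear as C9-C7 at 2.25 Å in the transition structure and C9-C2 at 1.36 Å in the transition state. Next come C9-C7 at 1.56 Å at the product end and C9-C2 at 1.49 Å at the path's end.

Now we turn to the energies: barriers start from the partners' complex, in gas-phase free energy (298 K and 1 atm, low modes treated after Grimme). The source of both geometries and energies is OrbMol v2, a neural network potential. How high is the climb to that transition state? The computation finds a 5.9 kcal/mol barrier. And where does the step come out? For the step as a whole we have a reaction energy of -16.7 kcal/mol between the two end minima. Just one starting conformer and arrangement of the partners was followed. The potential was built to copy ωB97M-V with def2-TZVPD.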